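`C/[CH:6]=[C:5](/C)N.C[CH2:2][CH:9]=O`

The ring to keep in mind has four reacting atoms at the saddle point, C2, C9, C5 and C6, in the step `C/[CH:6]=[C:5](/C)N.C[CH2:2][CH:9]=O>>C[CH:6]([C:5](C)(N)[CH:9]=O)[CH2:2]C`. Sorted by what happens to the bonds, this step stands with steps that start from two molecules, from a public data set, recomputed at one level, in which likewise two carbon-carbon bonds form, a carbon-carbon bond breaks and a carbon-carbon double bond becomes a single bond. The sorting looks at the changing bonds and at which of them share an atom, at nothing beyond in the molecules; the members hold up to 10 non-hydrogen atoms. Two open-chain molecules stand on the left. One is an enamine, a four-carbon chain with its double bond between C5 and C6. C5 carries a methyl group and the amino group, and C6 carries a methyl group and one hydrogen. The other is propanal. C9 is its aldehyde carbon, with the oxygen and one hydrogen on it, and C2 is the methylene beside C9, carrying the terminal methyl group. All four ring atoms are carbon: two come from the enamine, two from propanal. C2-C9 breaks, which parts propanal into an ethyl fragment on C2 and a formyl fragment on C9. C2-C6 forms, and C9-C5 forms, one new bond at each end of the enamine's double bond. C5-C6 drops to a single bond. In the product C6 bears the ethyl group beside its methyl group and hydrogen, and C5 bears the formyl group beside its methyl and amino groups, with no hydrogen on it. In this class two molecules meet at the saddle point; its barriers here are measured from the separated molecules, at B3LYP-D3(BJ)/def2-SVP, gas phase, on that level's own geometries and harmonic frequencies. The energy that vibrations keep at absolute zero, the zero-point energy, differs between starting point and saddle point: that difference is added to the electronic barrier. This step's barrier: 63.4 kcal/mol in electronic energy, 64.5 kcal/mol with zero-point energy; the correction is +1.1 kcal/mol. Among 186 steps of this class the correction runs from +0.1 kcal/mol to +1.5 kcal/mol in four cases of five, with +0.9 kcal/mol as its median; the step told here lies inside that range. To estimate a further step of this class, add 0.9 kcal/mol to its electronic barrier and expect to be within 0.8 kcal/mol, as for at least four in five counted steps. This step's own sum, 64.3 kcal/mol, misses the computed 64.5 kcal/mol by 0.2 kcal/mol: inside the margin.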